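At the reactant end of the path, before any bond has started to change, there is one molecule, the cyclic ketone `C[C@@H]1C=C(C(C)(C)C)CC1=O`. What does the whole step make of it? Drawn with labels on the reacting atoms, the step is `CC(C)(C)[C:3]1=[CH:7][C@@H:1](C)[C:4](=[O:5])[CH2:9]1>>CC(C)(C)[C:3](/[CH:7]=[CH:1]\C)=[CH2:9].[C-:4]#[O+:5]`. The step drawn here, read from left to right, is a cheletropic loss of carbon monoxide from a cyclic ketone to a diene.

What is the ketone built from? It holds a five-membered ring, and every ring atom is carbon. Walking round from the carbonyl carbon C4, one meets C1, then C7, then C3, then C9, and C9 is joined back to C4. O5 is the carbonyl oxygen on C4. The one double bond in the ring lies between C3 and C7.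

Which groups sit on these atoms? C3 bears a tert-butyl group. C1 bears a methyl group and one hydrogen, and it is a stereocentre. C7 bears one hydrogen and C9 bears two, which makes C9 a methylene group. C4 bears nothing beyond O5 and its two ring neighbours. The two carbons flanking C4 therefore differ as drawn: C1 holds the methyl group directly, while C9 holds only hydrogens and stands next to C3, the carbon with the tert-butyl group.

Which bonds break? C1-C4 breaks and C9-C4 breaks. These are the two bonds that hold C4 in the ring, and losing them frees C4 with O5 as one small molecule. No bond forms between atoms that were apart in the ketone.

What happens to the atoms left behind and to the leaving pair? C1-C7 rises to a double bond. C3-C9 rises to a double bond. C7-C3 drops to a single bond. C4-O5 rises to a triple bond.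

What stands at the product end? One product is the open-chain diene `[CH2:9]=[C:3](/[CH:7]=[CH:1]\C)C(C)(C)C`, whose chain runs from the methylene carbon C9 through C3, with its tert-butyl group, and C7 to C1, with its methyl group. The other is carbon monoxide, `[C-:4]#[O+:5]`, made of C4 and O5.

How far have C1-C4 and C9-C4 come at the saddle point between these two ends, and where does that place this step among others of its class?

At B3LYP-D3(BJ)/def2-SVP in the gas phase: electronic energies, counted from the minimum at the reactant end of the path; a bond's progress is the share made of its change in Wiberg bond order between the path's two ends. 58.6 kcal/mol is the barrier, +30.2 kcal/mol the reaction energy. The saddle point in numbers: C1-C4 2.13 Å (bond order 0.38) and C9-C4 2.18 Å (bond order 0.37). There the two breaking bonds have come 61% of their way on the mean; in its class, 333 steps computed alike, the median is 58% and eight of ten lie between 56% and 60%: this step lies at the upper edge of that span, within a point of its end. Cut in two at their median reaction energy, +28.4 kcal/mol, these steps stand so: the less uphill half has its saddle points at a median of 57%, the other half at 58%: within a point of each other: in this class the two halves do not part; this step is of the more uphill half. Its class beside two others computed alike, in the order of their median reaction energies; each gives that median and the median of how far the bonds have come at the saddle points: a 1,3-dipolar cycloaddition of an azomethine ylide to an alkene, 258 steps: -43.0 kcal/mol, 27%; a transfer of two hydrogens from formic acid to a carbonyl group, drawn as one step, 66 steps: -17.7 kcal/mol, 42%; this step's class, 333 steps: +28.4 kcal/mol, 58%. Eight of ten or more of the steps of this step's class keep within 2 points of its median; allow for as much on a next step of the class.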